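`OC[C:1]#[C:7][CH2:9][O:3][CH:5]=[CH2:6]`

Notes for later, from the drawing alone. The reacting atoms sit in one chain: a vinyl group on the ether oxygen O3 at one end, an alkyne at the other, and a methylene, C9, between O3 and the alkyne carbon C7. The reaction as drawn: `OC[C:1]#[C:7][CH2:9][O:3][CH:5]=[CH2:6]>>OC[C:1]([CH2:6][CH:5]=[O:3])=[C:7]=[CH2:9]`.

As drawn, from left to right, this step is a propargyl Claisen-type [3,3]-sigmatropic rearrangement to an allene.

The reactant is an open chain with two oxygens. O3 stands between C9 and the vinyl carbon C5. The other oxygen is a hydroxyl group on a methylene attached to C1, the second alkyne carbon. C1 and C7 carry no hydrogen; each holds the triple bond and one methylene. C5 bears one hydrogen, and C6, the end of the vinyl group, bears two. The hydroxymethyl group stands on a reacting atom, yet none of its own bonds is among those that change.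

Six bonds change. One forms: C6-C1 is the new carbon-carbon bond, joining the vinyl end to the alkyne carbon that holds the hydroxymethyl group. One breaks: O3-C9 is lost. The other four change order only. C5-O3 rises to a double bond and C6-C5 drops to a single bond. C9-C7 rises to a double bond, and C7-C1 goes from triple to double. At the saddle point the reacting atoms C1, C7, C9, O3, C5 and C6 form a ring of six atoms.

New in the product are an aldehyde at C5, which keeps its hydrogen, and a terminal allene with C7 at its centre and C9 as its methylene end. C1 now bears the hydroxymethyl group and the methylene C6.

Counted from the reactant at its lowest located minimum; in this class one molecule passes through the saddle point; all at B3LYP-D3(BJ)/def2-SVP in the gas phase, the geometries and harmonic frequencies too. Zero-point energy is what a molecule's vibrations keep at absolute zero; a barrier takes in its change from starting point to saddle point. 26.5 kcal/mol in electronic energy, 25.0 kcal/mol with zero-point energy: a correction of -1.5 kcal/mol. 177 reactions counted for the class: a median correction of -1.8 kcal/mol, four in five between -2.0 kcal/mol and -1.1 kcal/mol. What to try on a further reaction of the class: take off 1.8 kcal/mol, allow a margin of 0.7 kcal/mol; at least four cases in five stayed inside that. Here: 24.7 kcal/mol with the median correction, 25.0 kcal/mol by the calculation: 0.3 kcal/mol apart, inside the margin.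

How often such an estimate holds was counted on some computed cases of the class; for further cases it may hold less often.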